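Notes to self on this pair, starting from what is drawn. The first member runs `C[Si](C)(C)C[C@H:4]([CH:1]=[CH2:7])[O:8][C:5]#[N:3]>>C[Si](C)(C)C/[CH:4]=[CH:1]\[CH2:7][N:3]=[C:5]=[O:8]`, and the second runs `FC(F)(F)c1ccc([C@H:4]([CH:1]=[CH2:7])[O:8][C:5]#[N:3])cc1>>FC(F)(F)c1ccc(/[CH:4]=[CH:1]\[CH2:7][N:3]=[C:5]=[O:8])cc1`. In both, C4 carries O8, O8 carries the cyano carbon C5 with N3 at its end, and C4 also carries the vinyl group made of C1 and C7. What differs is the remaining group on C4: (trimethylsilyl)methyl in one member, 4-(trifluoromethyl)phenyl in the other. The change sits directly on a reacting atom, one that loses a bond. In both members N3-C7 forms and O8-C4 breaks, while C4-C1 and C5-O8 rise to double bonds, C1-C7 drops to a single bond and N3-C5 drops from a triple to a double bond. At the transition state C4, C1, C7, N3, C5 and O8 make up a ring of six atoms.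

The forecaster reasoned that the departing cyanate fragment would pull electron density toward itself while O8-C4 stretched. It reasoned that this would leave positive character on C4. It expected anything that stabilised that charge to bring the barrier down. The forecaster thought the aryl ring could delocalise the charge, but that the trifluoromethyl group would blunt this. It reasoned that the carbon-silicon bond beta to C4 would align with the emptying orbital and donate strongly. The forecaster concluded that the (trimethylsilyl)methyl member would have the lower barrier, and the forecaster guessed a size for the gap too.

Here the level is ωB97M-V/def2-TZVP//B3LYP-D3(BJ)/def2-SVP in the gas phase, energies are told in electronic energy and a barrier is measured from the minimum at the reactant end of the path, save where something else is named. The blind forecast that the (trimethylsilyl)methyl member would have the lower barrier holds: the barrier in electronic energy above the minimum at the reactant end of the path at ωB97M-V/def2-TZVP//B3LYP-D3(BJ)/def2-SVP in the gas phase for the (trimethylsilyl)methyl member, 15.8 kcal/mol, is lower than that for the 4-(trifluoromethyl)phenyl member, 18.1 kcal/mol. On the size of the gap, the blind forecast of 1.5 kcal/mol for the gap by which the (trimethylsilyl)methyl member would lie below the other, both barriers taken in electronic energy above the minimum at the reactant end of the path at ωB97M-V/def2-TZVP//B3LYP-D3(BJ)/def2-SVP in the gas phase, came out 0.8 kcal/mol too small, which counts as a hit. Read from the first member to the second, the barrier in electronic energy above the minimum at the reactant end of the path at ωB97M-V/def2-TZVP//B3LYP-D3(BJ)/def2-SVP in the gas phase of the 4-(trifluoromethyl)phenyl member lies 2.3 kcal/mol above that of the (trimethylsilyl)methyl member.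

Now the two transition states. The varied group stands on C4. The bond to ask about is O8-C4. O8-C4 at the transition state of the (trimethylsilyl)methyl member, 2.09 Å, is longer than that bond at the transition state of the 4-(trifluoromethyl)phenyl member, 2.03 Å. Then the forming bond, with both distances side by side: the calculation has 2.52 Å for N3-C7 and 2.09 Å for O8-C4 at the transition state of the (trimethylsilyl)methyl member, and 2.55 Å for N3-C7 and 2.03 Å for O8-C4 at the transition state of the 4-(trifluoromethyl)phenyl member.

Next, how far each bond has come. Bond orders are Wiberg bond orders in the IAO basis, at B3LYP-D3(BJ)/def2-SVP. The two members are about the same in the N3-C7 distance, the mean share of their change in bond order that the two forming and breaking bonds have made and the synchronicity, all at the transition state. Within each member, at the transition state of the (trimethylsilyl)methyl member, N3-C7 is less advanced than O8-C4, and at the transition state of the 4-(trifluoromethyl)phenyl member, N3-C7 is less advanced than O8-C4. Along the path, the transition state is early in both members.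

Now where the step ends. The reaction energy in electronic energy between the minima at the two ends of the path at ωB97M-V/def2-TZVP//B3LYP-D3(BJ)/def2-SVP in the gas phase for the (trimethylsilyl)methyl member, -25.8 kcal/mol, is higher than that for the 4-(trifluoromethyl)phenyl member, -27.5 kcal/mol.

One more look, with the method that made the geometries. The (trimethylsilyl)methyl member has a barrier of 10.9 kcal/mol in electronic energy above the minimum at the reactant end of the path at B3LYP-D3(BJ)/def2-SVP in the gas phase for the (trimethylsilyl)methyl member. Beside it stands a barrier of 12.4 kcal/mol in electronic energy above the minimum at the reactant end of the path at B3LYP-D3(BJ)/def2-SVP in the gas phase for the 4-(trifluoromethyl)phenyl member.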